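In the forecaster's view, the atom to look at in `C[C@:7]1([CH:4]=O)[CH:2]=[CH:1][CH:8]=[C:9]1c1ccc([N+](=O)[O-])cc1>>C[C:7]1=[C:9](c2ccc([N+](=O)[O-])cc2)[CH:8]=[CH:1][C@@H:2]1[CH:4]=O` was C4, the formyl carbon. In the reactant C4 is bonded to C7, a saturated ring carbon that also bears a methyl group. The ring has five members: C7, C2, C1, C8 and C9. C2-C1 and C8-C9 are drawn as double bonds on this side, and C9 carries the aryl ring with its nitro group. On the product side C4 is bonded to C2, the methyl group remains on C7, and the double bonds are drawn at C7-C9 and C1-C8. The bond C4-C7 breaks and the bond C4-C2 forms. C7 and C2 are neighbours in the ring, so the formyl group moves by one ring position.

As drawn, from left to right, this step is a [1,5]-sigmatropic shift of an acyl group around a cyclopentadiene ring.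

The forecaster reasoned that a carbonyl carbon should migrate with ease. It reasoned that the vacant carbonyl pi orbital could accept electron density from the diene while the carbon-carbon sigma bond broke. That help was expected to stabilise the transition state beyond what a simple suprafacial shift of a saturated carbon would permit. The forecaster concluded that the barrier should lie well below that of an alkyl shift. The forecaster then pictured the group bridging two adjacent ring carbons. The transition state should therefore be a tight three-centre arrangement that was nearly symmetric. The forecaster expected C4-C2 and C4-C7 to have comparable lengths at that point. It expected the forming bond C4-C2 to be very slightly longer than the breaking bond C4-C7. The forecaster concluded that the transition state would be central.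

How high does the path climb, and where does it end? The level is B3LYP-D3(BJ)/def2-TZVP//B3LYP-D3(BJ)/def2-SVP in the gas phase and the energies are given in electronic energy, unless something else is named; a barrier is counted from the minimum at the reactant end of the path. Across the whole step the calculation gives a reaction energy of 0.6 kcal/mol in electronic energy between the minima at the two ends of the path at B3LYP-D3(BJ)/def2-TZVP//B3LYP-D3(BJ)/def2-SVP in the gas phase. The path runs in one stage, through a saddle point with a single imaginary frequency of 463i cm-1. For the passage over that saddle point, the computed result is a barrier in electronic energy above the minimum at the reactant end of the path at B3LYP-D3(BJ)/def2-TZVP//B3LYP-D3(BJ)/def2-SVP in the gas phase that comes to 14.9 kcal/mol. The blind forecast of 17.0 kcal/mol for the barrier in electronic energy above the minimum at the reactant end of the path at B3LYP-D3(BJ)/def2-TZVP//B3LYP-D3(BJ)/def2-SVP in the gas phase was 2.1 kcal/mol too high.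

How far do the two bonds at C4 stretch on the way to the saddle point? The migrating carbon starts with C4-C7 at 1.55 Å at the reactant end of the path, and the optimised structure of the saddle point has C4-C7 at 1.87 Å at the transition state. The forecast of 2.08 Å for C4-C7 was 0.21 Å too long. The receiving carbon ends with C4-C2 at 1.53 Å at the product end of the path, and the saddle point has C4-C2 at 1.85 Å at the transition state. The forecast of 2.12 Å for C4-C2 was 0.27 Å too long. C4-C2 at the transition state, 1.85 Å, and C4-C7, 1.87 Å, are about the same.

The electronic picture comes next. By bond order is meant the Wiberg bond order in the IAO basis, by charge the IAO charge, at B3LYP-D3(BJ)/def2-SVP. The two bonds at C4 carry a bond order of 0.47 for C4-C2 at the transition state and a bond order of 0.44 for C4-C7. And the ring? The two bonds drawn single in the reactant carry a bond order of 1.24 for C7-C9 and a bond order of 1.46 for C1-C8. The two drawn double in the reactant carry a bond order of 1.30 for C2-C1 and a bond order of 1.37 for C8-C9.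

How far have the bonds at C4 come by that point? C4-C2 has made 48% of its change in bond order, and C4-C7 has made 54% of its change in bond order. On average the two forming and breaking bonds stand at 51% of their change in bond order. What does the imaginary mode do with these two bonds? C4-C2 makes up 52% of the stretching of the two forming and breaking bonds in the imaginary mode, and C4-C7 makes up 48% of the stretching of the two forming and breaking bonds in the imaginary mode. Along the path C4-C7 and C4-C2 change together. As for the position of the saddle point on the path, the blind forecast that the transition state would be central holds: the saddle point is central.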